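`[CH2:8]=[O+:7][O-:2].CC(=O)c1ccc([CH:3]=[CH2:6])cc1`

As drawn, the two alkenes differ in the one group on C3: `[CH2:6]=[CH:3]c1ccc(C(C)=O)cc1` carries a 4-acetylphenyl group there and `[CH2:6]=[CH:3]C(C)(C)C` a tert-butyl group. C6, the other end of the double bond, bears only hydrogens in both. The 4-acetylphenyl group joins C3 through a ring carbon, with the acetyl group on the opposite side of that ring. The tert-butyl group joins C3 through a carbon that holds three methyl groups. Both alkenes meet the same three-atom partner, `[CH2:8]=[O+:7][O-:2]`, whose ends are C8 and O2. For the 4-acetylphenyl member the step is drawn as `[CH2:8]=[O+:7][O-:2].CC(=O)c1ccc([CH:3]=[CH2:6])cc1>>CC(=O)c1ccc([C@@H:3]2[CH2:8][O:7][O:2][CH2:6]2)cc1`. C8-C3 forms and O2-C6 forms, and the varied group therefore sits on an atom that gains a bond. Each product is a five-membered ring that contains an oxygen-oxygen bond.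

From these structures the forecaster reasoned that the conjugated ring would improve the orbital interaction with the three-atom partner in both directions, and that the acetyl group would add to this. It reasoned that charge or radical character at C3 would spread into the ring and the carbonyl. The forecaster thought that the tert-butyl group would leave the alkene behaving like a plain double bond, and that its three methyl groups would stand in the way of C8. The forecaster expected the 4-acetylphenyl member to have the lower barrier, and it guessed a size for the gap between them.

Energies are given in electronic energy at ωB97M-V/def2-TZVP//B3LYP-D3(BJ)/def2-SVP in the gas phase, unless something else is named, and a barrier is counted from the separated molecules. The blind forecast that the 4-acetylphenyl member would have the lower barrier holds: the barrier in electronic energy above the separated molecules at ωB97M-V/def2-TZVP//B3LYP-D3(BJ)/def2-SVP in the gas phase for the 4-acetylphenyl member, -4.1 kcal/mol, is lower than that for the tert-butyl member, -0.2 kcal/mol. On the size of the gap, the blind forecast of 4.0 kcal/mol for the gap by which the 4-acetylphenyl member would lie below the other, both barriers taken in electronic energy above the separated molecules at ωB97M-V/def2-TZVP//B3LYP-D3(BJ)/def2-SVP in the gas phase, came out 0.1 kcal/mol too large, which counts as a hit. In the calculation, the barrier in electronic energy above the separated molecules at ωB97M-V/def2-TZVP//B3LYP-D3(BJ)/def2-SVP in the gas phase of the 4-acetylphenyl member lies 3.9 kcal/mol below that of the tert-butyl member.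

What do the two transition states look like? The varied group stands on C3, and the new bond there is C8-C3. In the optimised structures, C8-C3 at the transition state of the tert-butyl member, 2.45 Å, is shorter than that bond at the transition state of the 4-acetylphenyl member, 2.53 Å. The other new bond, O2-C6, closes at the end that carries only hydrogens. O2-C6 at the transition state of the 4-acetylphenyl member, 2.29 Å, is shorter than that bond at the transition state of the tert-butyl member, 2.38 Å.

How far has each bond come within its own member? By bond order is meant the Wiberg bond order in the IAO basis, at B3LYP-D3(BJ)/def2-SVP. Taking the tert-butyl member alone, C8-C3 and O2-C6 are about equally far along at the transition state of the tert-butyl member. In the other member, O2-C6 and C8-C3 are about equally far along at the transition state of the 4-acetylphenyl member. Across the pair, the two members are about the same in the share of its change in bond order that C8-C3 has made and the share of its change in bond order that O2-C6 has made, all at the transition state. On the path as a whole, the transition state is early in both members.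

The step ends at the peroxide ring, and the reaction energy in electronic energy between the separate, relaxed molecules of the two sides at ωB97M-V/def2-TZVP//B3LYP-D3(BJ)/def2-SVP in the gas phase for the 4-acetylphenyl member, -68.9 kcal/mol, is higher than that for the tert-butyl member, -70.0 kcal/mol. The barriers can also be read at a second level: the barrier in electronic energy above the separated molecules at B3LYP-D3(BJ)/def2-SVP in the gas phase for the tert-butyl member, -3.7 kcal/mol, is higher than that for the 4-acetylphenyl member, -7.0 kcal/mol.

Does the C8-C3 distance at the transition state go along with the barrier in this pair?

In this pair the lower barrier in electronic energy above the separated molecules at ωB97M-V/def2-TZVP//B3LYP-D3(BJ)/def2-SVP in the gas phase goes with the longer C8-C3 distance at the transition state.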